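`C[Si](C)(C)[C@H:8]1[CH:2]=[CH:4][O:9]1>>C[Si](C)(C)/[CH:8]=[CH:2]/[CH:4]=[O:9]`

`FC(F)(F)O[C@H:8]1[CH:2]=[CH:4][O:9]1>>FC(F)(F)O/[CH:8]=[CH:2]/[CH:4]=[O:9]`

Taken from left to right as drawn, the one reaction is a four-electron ring opening of a 2H-oxete and so is the other.

The single change between the two structures: where the trimethylsilyl member has a trimethylsilyl group, the trifluoromethoxy member has a trifluoromethoxy group. That group stands on C8 on both sides of each reaction, directly on an atom whose bonds change. In the trimethylsilyl member, silicon is the atom attached to C8; in the trifluoromethoxy member, it is an oxygen, which carries the trifluoromethyl part. Left-hand side, both members: a four-membered ring of three carbons and one oxygen. Right-hand side, both members: an open chain with an aldehyde at one end and the changed group at the other. The ring bond O9-C8 breaks. C2-C8 rises to a double bond, O9-C4 rises to a double bond, and C4-C2 drops to a single bond.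

The four reaction energies are electronic energies, computed at B3LYP-D3(BJ)/def2-SVP; a difference of 1.0 kcal/mol or less is too close to call; above that, the lower reaction energy is the more negative or less positive one; the four numbers rest on the structures optimised in the gas phase; for both members the reaction energy is taken between the reactant and the product, each at its lowest located minimum, right-hand side less left-hand side.

The trimethylsilyl member's reaction energy in the gas phase amounts to -30.5 kcal/mol, the trifluoromethoxy member's to -28.1 kcal/mol; the two differ by 2.4 kcal/mol, with the trimethylsilyl member the lower.

The trimethylsilyl member has a reaction energy of -31.2 kcal/mol in a conductor-like polarizable continuum model of toluene, the trifluoromethoxy member one of -28.3 kcal/mol; the two differ by 2.9 kcal/mol, with the trimethylsilyl member the lower.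

The difference, the trifluoromethoxy member's reaction energy less the trimethylsilyl member's, is itself a reaction energy: that of a formal exchange, the trifluoromethoxy member's reaction run forwards and the trimethylsilyl member's run backwards.

On going from the gas phase to the conductor-like model of toluene the reaction energy of the trimethylsilyl member shifts by -0.7 kcal/mol, the one of the trifluoromethoxy member by -0.2 kcal/mol; with its sign, the difference is +2.4 kcal/mol before and +2.9 kcal/mol after the change, 0.5 kcal/mol apart.

The count for this class covers 368 pairs built from 264 reactions: the median shift of a reaction energy is 0.5 kcal/mol in size, the median change of a difference 0.3 kcal/mol; eight in ten differences change by 0.6 kcal/mol or less; ranking is possible in the gas phase for 303 pairs: in the conductor-like model of toluene the ranking comes out the same in 295, opposite in none, too close to call in 8; this pair is part of that count.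

For a pair of the class that was not counted, carry the difference in the gas phase over unchanged; eight times out of ten the difference in the conductor-like model of toluene lies within 0.6 kcal/mol of that; in 295 of the 303 ranked pairs the lower member stays the same; one reaction energy alone shifts by 0.5 kcal/mol in the median, more than the 0.3 kcal/mol of a difference but short of double; the counts compare one setting with the other and give no verdict on the continuum model.

This pair: a change of 0.5 kcal/mol in the difference, within the 0.6 kcal/mol that covers eight pairs in ten; in the gas phase as in the conductor-like model of toluene, the lower reaction energy belongs to the trimethylsilyl member.

How often such an estimate holds was counted on some computed cases of the class; for further cases it may hold less often.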